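Groups at the reacting atoms, read off the drawing `CC(C)(C)[C:1](C)(C)[C:5](=O)[N:6]=[N+:9]=[N-:4]>>CC(C)(C)[C:1](C)(C)[N:6]=[C:5]=O.[N:9]#[N:4]`: C1 carries a tert-butyl group and two methyl groups, and its fourth bond runs to C5, a carbonyl carbon that bears the azide chain N6, N9, N4. As drawn, from left to right, this step is a Curtius rearrangement.

Left side, for my notes: one molecule, an acyl azide, with a formal positive charge on N9 and a formal negative charge on N4. Right side: two molecules, an isocyanate and the nitrogen molecule, both drawn with no formal charges. In the isocyanate, N6 sits between C1 and C5, and C5 carries the oxygen through a double bond. The nitrogen molecule is just N9 and N4, joined by a triple bond where the reactant draws a double bond.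

Two bonds break, C1-C5 and N6-N9, and one forms, C1-N6. C1 passes from C5 to N6: it is bonded to four carbons on the left, and to three carbons and N6 on the right. C5-N6 rises to a double bond, and C5 has no bond to any carbon on the product side.

One set of geometries, optimised at B3LYP-D3(BJ)/def2-SVP, serves both levels; each reaction energy is taken between the separate, relaxed molecules of the two sides; all energies are electronic energies in the gas phase. At B3LYP/def2-SVP this step's reaction energy is -51.7 kcal/mol; at B3LYP-D3(BJ)/def2-SVP it is -47.4 kcal/mol: a shift of +4.3 kcal/mol. Over 224 counted steps of this class, the shift has a median of +3.2 kcal/mol, eight of ten from +2.4 kcal/mol to +3.8 kcal/mol; among those counted, this step lies over that span. For a further step in this class, the estimate of the reaction energy at B3LYP-D3(BJ)/def2-SVP is the value at B3LYP/def2-SVP plus 3.2 kcal/mol, allowing 0.8 kcal/mol, as far as that span reaches from the median; such a margin covers the move from one level to the other and says nothing of the error left at the second. On this step: -51.7 kcal/mol plus 3.2 kcal/mol gives -48.5 kcal/mol; the calculation at B3LYP-D3(BJ)/def2-SVP has -47.4 kcal/mol, a gap of 1.1 kcal/mol, outside the margin. This step's reaction energy is better taken from ωB97M-V/def2-TZVP, which on the same geometries gives -56.7 kcal/mol.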